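Look at the step as drawn: `c1c(cc2c(nc(O)[c:9]([CH2:7]CC)c2OC#CC2CC2)c1)F.[O:8][N:1]1C(c2ccccc2C1=O)=O>>C(#COc1c2c(nc(O)[c:9]1[CH:7]CC)ccc(F)c2)C1CC1.[N:1]1(C(c2c(C1=O)cccc2)=O)[OH:8]`. Begin with what sits around the reacting atoms. C7 is the methylene carbon of a propyl chain, joined to an ethyl group on one side and to the ring carbon C9 on the other. The two ring carbons beside C9 carry a hydroxyl group and an ether oxygen, and that oxygen bears an alkyne with a cyclopropyl ring on its far carbon. On the other partner, O8 is a radical oxygen on N1, and N1 sits between the two carbonyl groups of the phthalimide ring.

Which bonds have to change? C7-H7 breaks and H7-O8 forms. In kind, the step is a hydrogen atom transfer to the phthalimide N-oxyl radical.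

What would you expect from the structures alone? The forecaster reasoned that the radical left on C7 would delocalise into the ring and that this would activate C7-H7. The forecaster thought the hydroxyl and alkynyloxy groups would stabilise that radical a little further. It reasoned that the two carbonyl groups would make the new oxygen-hydrogen bond fairly strong, so the step should be close to thermoneutral. The forecaster reasoned that loss of the carbon-hydrogen stretch would pull the free energy barrier under the electronic one, and that a tighter transition state would add some of it back. The forecaster argued that a thermoneutral transfer should have a central transition state, with the hydrogen equally advanced between C7 and O8. It also reasoned that H7-O8 should be the shorter of the two, with an oxygen-hydrogen bond intrinsically shorter than a carbon-hydrogen bond.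

Now the transition state: how long are those two bonds? The optimised structure shows H7-O8 measuring 1.26 Å and C7-H7 at 1.30 Å in the transition state. The guess of 1.21 Å for H7-O8 lay 0.05 Å too short. As for the bond that breaks, the forecast of 1.30 Å for C7-H7 proved right to the printed digit. For scale, the reactant has C7-H7 at 1.09 Å at the start of the path, and the product has an H7-O8 distance of 0.98 Å at the product end of the path.

What about the bonds next door? On the carbon side, the computation returns C7-C9 measuring 1.51 Å at the path's reactant end, C7-C9 measuring 1.46 Å at the transition state and C7-C9 measuring 1.39 Å in the path's last minimum. On the oxyl side, the computed structures show N1-O8 measuring 1.25 Å in the path's first minimum, N1-O8 measuring 1.32 Å in the transition state and N1-O8 measuring 1.36 Å at the path's product end.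

And how high is the barrier? Barriers count from the partners' complex, as gas-phase free energy (298 K, 1 atm, low modes treated after Grimme). The source of structures and energies is a neural network potential named OrbMol v2. The potential was built to copy ωB97M-V with def2-TZVPD. Each electronic energy includes a correction from a small network taught on related steps at the potential's target DFT level. The climb comes out as a barrier of 20.2 kcal/mol. The blind guess of 10.5 kcal/mol for the barrier lay 9.7 kcal/mol too low. Where does the step finish? The calculation closes it with an energy change of 2.9 kcal/mol, between the two end minima, with the products together as one complex. Only one starting conformer and arrangement of the partners was followed. Thermal terms stem from the potential without the correction.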